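The substituents stand directly on the reacting atoms, as the full reaction shows: `C/[N+:7]([O-:9])=[CH:4]/C#N.CN(C)[C:3]#[N:8]>>CN(C)[C:3]1=[N:8][C@@H:4](C#N)[N:7](C)[O:9]1`. The step drawn here, read from left to right, is a 1,3-dipolar cycloaddition of a nitrone to a nitrile. In the nitrone, the reacting unit is the chain of C4, N7 and O9. C4 bears one hydrogen and a cyano group, and it is joined to N7 by a double bond. N7 carries a methyl group and a formal positive charge, and it is joined by a single bond to O9, which carries a formal negative charge. The carbon and nitrogen of the cyano group carry no labels and take no part in the bond changes. In the nitrile, the reacting unit is the triple bond between C3 and N8. C3 bears a dimethylamino group, whose nitrogen carries two methyl groups and no label; N8 is terminal and bears nothing beyond C3. Two bonds form: C4-N8 joins the carbon end of the nitrone to the nitrogen end of the nitrile, and O9-C3 joins the oxygen end of the nitrone to the carbon of the nitrile. C4-N7 drops to a single bond, and N8-C3 drops to a double bond. N7-O9 is drawn as a single bond on both sides of the arrow. At the saddle point the reacting atoms form a ring of five atoms. The product holds a new ring closed by C4-N8 and O9-C3, with no formal charge on N7 or O9. C3 now bears the dimethylamino group, O9 and a double bond to N8, while C4 bears the hydrogen, the cyano group, N7 and N8 and is drawn as a stereocentre of defined configuration. Geometries from B3LYP-D3(BJ)/def2-SVP; on them electronic energies in the gas phase, barriers from the separated molecules. 16.5 kcal/mol at B3LYP/def2-SVP, 10.1 kcal/mol at B3LYP-D3(BJ)/def2-SVP: this step's barrier moves by -6.4 kcal/mol between the two. Over 36 steps of the class, computed alike, that change has a median of -6.6 kcal/mol; its middle eight tenths run from -7.4 kcal/mol to -5.7 kcal/mol: this step lies inside that span. For a next step of this class computed alike: add the class's median to the barrier at B3LYP/def2-SVP and allow for 0.9 kcal/mol: in eight of ten or more of these steps the sum lay that near the barrier at B3LYP-D3(BJ)/def2-SVP. On this step itself 16.5 kcal/mol with the median added gives 9.9 kcal/mol, 0.2 kcal/mol from the 10.1 kcal/mol at B3LYP-D3(BJ)/def2-SVP: within that allowance; taken as it is, the barrier at B3LYP/def2-SVP misses that at B3LYP-D3(BJ)/def2-SVP by 6.4 kcal/mol; this step is itself among the 36 steps counted.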